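The forecaster could see the two drawn structures, the bonds that change, and the method to be used; it could see no energy, no distance and no bond order. The reactant `OC[C@H:5]1[CH2:4]CC[O:2]1` is a saturated ring of five atoms, four carbons and the oxygen O2. C5 is bonded to O2, to the ring methylene C4, to H5 and to a hydroxymethyl group. In the product `[CH3:4]CC[O+:2]=[C-:5]CO` the ring is open. C5-C4 breaks, C5-H5 breaks, and C4-H5 forms, so that C4 becomes the methyl end of a propyl chain on O2. C5 is drawn with a formal negative charge and O2 with a formal positive charge. The three reacting atoms C5, C4 and H5 make up a ring of three at the transition state.

The forecaster reasoned that the electrons of the breaking carbon-carbon bond would end up as a lone pair on C5. It reasoned that C5 could bear this pair only by handing its hydrogen to the departing carbon in the same motion. The divalent carbon left behind was expected to be supported by the lone pair of the neighbouring oxygen, and the forecaster judged this support to be the main moderating factor. Cleaving a carbon-carbon single bond along with a hydrogen shift should be very costly, so the forecaster expected a barrier above those of ordinary pericyclic steps. The forecaster thought that a product lying high in energy and large changes in bonding would give a late transition state. The carbon-carbon bond should then be strongly stretched at the saddle point, and the new bond from C4 to hydrogen was expected to be largely made, with H5 bridging the two carbons.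

In the calculation, the path runs in one stage. The saddle point has a single imaginary frequency of 989i cm-1 and shows lengths of 1.33 Å for C4-H5 and 1.29 Å for C5-H5 and 2.24 Å for C5-C4 at the transition state. For reference, the calculation gives a C5-C4 distance of 1.54 Å at the reactant end of the path and a C5-H5 distance of 1.11 Å. On how the bonding is counted, the bond orders are of Wiberg's kind, in the IAO basis and the charges are IAO charges, at B3LYP-D3(BJ)/def2-SVP. By that count, C5-C4 has made 56% of its change in bond order at the transition state, and C4-H5 has made 45% of its change in bond order. Across the set, the three forming and breaking bonds have made 49% of their change in bond order on average. The oxygen-bearing bond appears as C5-O2 with a bond order of 1.18. The charge on the carbon that keeps the electron pair goes from 0.09 e on C5 at the reactant end of the path to -0.07 e on C5 at the transition state.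

For the energies, the level is M06-2X/def2-TZVP//B3LYP-D3(BJ)/def2-SVP in the gas phase and the energies are given in electronic energy, unless something else is named; a barrier is counted from the minimum at the reactant end of the path. The calculation gives a barrier of 85.9 kcal/mol in electronic energy above the minimum at the reactant end of the path at M06-2X/def2-TZVP//B3LYP-D3(BJ)/def2-SVP in the gas phase. The other end of the path is fixed by a reaction energy of 60.3 kcal/mol in electronic energy between the minima at the two ends of the path at M06-2X/def2-TZVP//B3LYP-D3(BJ)/def2-SVP in the gas phase.

The verdicts come item by item. On the height of the climb, the blind forecast of 86.0 kcal/mol for the barrier in electronic energy above the minimum at the reactant end of the path at M06-2X/def2-TZVP//B3LYP-D3(BJ)/def2-SVP in the gas phase came out 0.1 kcal/mol too high, which counts as a hit. On the new bond to hydrogen, the blind forecast of 1.45 Å for C4-H5 at the transition state came out 0.12 Å too long, which counts as a hit. On the opening ring bond, the forecast of 2.30 Å for C5-C4 came out 0.06 Å too long, which counts as a hit. On the place of the saddle point along the path, the blind forecast that the transition state would be late does not hold: the saddle point is central.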